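`C=C[C:9]#[N+:2][O-:5].O=C1C=C(Br)C(=O)[CH:4]=[CH:6]1`

Two bonds have to be made, C9-C6 and O5-C4, and no bond is broken outright. The whole change reads `C=C[C:9]#[N+:2][O-:5].O=C1C=C(Br)C(=O)[CH:4]=[CH:6]1>>C=C[C:9]1=[N:2][O:5][C@@H:4]2C(=O)C(Br)=CC(=O)[C@H:6]12`.

What are the two molecules? The first, `C=C[C:9]#[N+:2][O-:5]`, carries a vinyl group on C9; C9 is drawn with a triple bond to N2, N2 bears a formal positive charge, and O5 on its other side bears a formal negative charge. The second, `O=C1C=C(Br)C(=O)[CH:4]=[CH:6]1`, is a six-membered ring with two carbonyl groups and two ring double bonds. One of these double bonds carries the bromine. The other one is C6-C4, with a hydrogen on each carbon.

What does the product demand? In `C=C[C:9]1=[N:2][O:5][C@@H:4]2C(=O)C(Br)=CC(=O)[C@H:6]12` the atoms C9, N2, O5, C4 and C6 make up a new ring that shares the C6-C4 edge with the six-membered ring. C9-N2 drops to a double bond. C6-C4 drops to a single bond. The vinyl group, the bromine and both carbonyl groups stand where they stood. At the transition state the reacting atoms form a ring of five atoms.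

That leaves several things open. Does the path pass through one stage or through several? Where on it does the transition state lie? How high is it? And where along the path does each of the two new bonds reach the middle of its change?

Two conventions are needed to read the answers. On bonding, by bond order is meant the Wiberg bond order in the IAO basis, by charge the IAO charge. On energies, unless something else is named, an energy here is an electronic energy at B3LYP-D3(BJ)/def2-SVP in the gas phase, and a barrier is counted from the complex of the two partners.

The place to begin is the reactant end, with an eye on the two gaps that must close, one at the carbon end of the three-atom unit and one at its oxygen end. In the calculation, 3% into the stretch of the path in which the bonds change, the electronic energy at B3LYP-D3(BJ)/def2-SVP in the gas phase stands at 6.7 kcal/mol above the complex of the two partners; C9-C6 is 2.58 Å long (bond order 0.06), O5-C4 is 2.56 Å long (0.06).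

How many stages are there? According to the computed profile, the path runs in one stage.

Where is the top? On the computed path, the transition state lies at 39% of the stretch of the path in which the bonds change. As a verdict on its character, judged by how far the bond changes have come, the transition state is early.

How high is that top? The climb comes out as a 13.8 kcal/mol barrier in electronic energy above the complex of the two partners at B3LYP-D3(BJ)/def2-SVP in the gas phase. On the same geometries the second method yields a 16.2 kcal/mol barrier in electronic energy above the complex of the two partners at ωB97M-V/def2-TZVP//B3LYP-D3(BJ)/def2-SVP in the gas phase.

Now the two new bonds, each taken alone. For the carbon-carbon bond, C9-C6 reaches half of its change at 49% of the stretch of the path in which the bonds change. For the carbon-oxygen bond, O5-C4 reaches half of its change at 60% of that stretch.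

What remains is the product side of the path. The things to look at there are again the two closing distances and their bond orders, and the sign of the energy against the starting complex. The optimised path shows that 76% into the stretch of the path in which the bonds change, the electronic energy at B3LYP-D3(BJ)/def2-SVP in the gas phase stands at 2.8 kcal/mol below the complex of the two partners; C9-C6 is 1.68 Å long (bond order 0.82), O5-C4 is 1.91 Å long (0.61).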